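The reaction as drawn for one member is `C[Si](C)(C)C[N+:5]([BH3-:1])=[CH2:3]>>C[Si](C)(C)C[N:5]([BH2:1])[CH3:3]`, and for the other it is `COc1ccc([N+:5]([BH3-:1])=[CH2:3])cc1>>COc1ccc([N:5]([BH2:1])[CH3:3])cc1`. In each, B1 carries H1 and is bonded to N5, and N5 is joined to C3 by a double bond with a formal positive charge on N5. B1-H1 breaks and H1-C3 forms in the same step, and C3-N5 drops to a single bond. The product has a methyl group on N5.

The group that differs stands on N5: a (trimethylsilyl)methyl group in one member, a 4-methoxyphenyl group in the other. N5 is bonded to both B1 and C3, the two atoms between which H1 moves, and the group sits right next to them.

From the structures alone one would expect the two groups to treat the positive charge differently. The forecaster reasoned that the para methoxy group would push electron density into the ring and, mistakenly, that it would spread the positive charge over the ring, which stands on N5 rather than C3 and so cannot take up that charge by resonance. On the forecaster's premise, C3 should be a less hungry carbon for the hydride, and the barrier should go up. The forecaster reasoned that the saturated (trimethylsilyl)methyl group would leave the positive charge on the carbon-nitrogen unit, and that C3 would stay strongly electrophilic. The forecaster concluded that the (trimethylsilyl)methyl member would have the lower barrier, and it guessed a definite gap between the two members.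

Unless something else is named, an energy here is an electronic energy at ωB97M-V/def2-TZVP on geometries from B3LYP-D3(BJ)/def2-SVP in the gas phase, and a barrier is counted from the reactant at its lowest located minimum. The blind forecast that the (trimethylsilyl)methyl member would have the lower barrier does not hold: the barrier in electronic energy above the reactant at its lowest located minimum at ωB97M-V/def2-TZVP//B3LYP-D3(BJ)/def2-SVP in the gas phase for the 4-methoxyphenyl member, 27.5 kcal/mol, is lower than that for the (trimethylsilyl)methyl member, 29.8 kcal/mol. As to the size of the difference, the blind forecast of 3.0 kcal/mol for the gap by which the (trimethylsilyl)methyl member would lie below the other, both barriers taken in electronic energy above the reactant at its lowest located minimum at ωB97M-V/def2-TZVP//B3LYP-D3(BJ)/def2-SVP in the gas phase, came out 5.3 kcal/mol too large. In the calculation, the barrier in electronic energy above the reactant at its lowest located minimum at ωB97M-V/def2-TZVP//B3LYP-D3(BJ)/def2-SVP in the gas phase of the (trimethylsilyl)methyl member lies 2.3 kcal/mol above that of the 4-methoxyphenyl member.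

The transition states come next. By bond order is meant the Wiberg bond order in the IAO basis, by charge the IAO charge, at B3LYP-D3(BJ)/def2-SVP. How far have B1-H1 and H1-C3 come there? The calculation finds that the mean share of their change in bond order that the two forming and breaking bonds have made at the transition state of the (trimethylsilyl)methyl member, 8%, is smaller than that at the transition state of the 4-methoxyphenyl member, 14%. The transition state is early in both members.

How evenly do the two bonds change? The synchronicity at the transition state of the (trimethylsilyl)methyl member, 0.48, is smaller than that at the transition state of the 4-methoxyphenyl member, 0.71.

What charges sit on the atoms that H1 moves between, and on H1 itself? The two members are about the same in the charge on B1, the charge on H1 and the charge on C3, all at the transition state.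

Where does each step end? Each ends in a neutral molecule, `BN(C)C[Si](C)(C)C` for one member and `BN(C)c1ccc(OC)cc1` for the other. The reaction energy in electronic energy between the separate, relaxed molecules of the two sides at ωB97M-V/def2-TZVP//B3LYP-D3(BJ)/def2-SVP in the gas phase for the (trimethylsilyl)methyl member, -26.5 kcal/mol, is higher than that for the 4-methoxyphenyl member, -31.0 kcal/mol.

One comparison of the barriers remains: the barrier in electronic energy above the reactant at its lowest located minimum at B3LYP-D3(BJ)/def2-SVP in the gas phase for the 4-methoxyphenyl member, 28.0 kcal/mol, is lower than that for the (trimethylsilyl)methyl member, 31.7 kcal/mol.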